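I begin with what the forecaster could see: the structures, the bonds that change, the level and the medium. It could see no number from the calculation. I read the same drawing first.

The step as drawn is `Cl[C:7]#[N+:2][N-:8]c1ccccc1.CCO[C:6]#[CH:5]>>CCO[c:6]1[c:7](Cl)[n:2][n:8](-c2ccccc2)[cH:5]1`. As drawn, from left to right, this step is a 1,3-dipolar cycloaddition of a nitrile imine to an alkyne. Partner A is `Cl[C:7]#[N+:2][N-:8]c1ccccc1`, which bears N2, C7 and N8, and partner B is `[CH:5]#[C:6]OCC`, which bears C5 and C6.

I go through the atoms. N2 stands between C7 and N8. C7 carries the chlorine and N8 carries the phenyl ring. C6 carries the ethoxy group and C5 carries the hydrogen. Two bonds must form: C7-C6 and N8-C5. The product ring has five atoms. That is all the drawing gives me, so I turn to the reasoning.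

The forecaster expected the ethoxy group to raise the filled orbital of partner B and to concentrate it on C5. It reasoned that the empty orbital of partner A would be largest on C7. The forecaster reasoned that partner B would donate into that empty orbital, and that this would favour pairing C5 with C7. It concluded that the orientation drawn here would be the poorly matched one, and it expected a barrier above that of the other orientation. It also argued that two reactive partners should keep the barrier in check. The forecaster weighed these points to reach a figure.

Next came the geometry. The forecaster expected C5 to react furthest along. It thought that C7-C6 should lag since that bond would join two substituted carbons. It expected N8-C5 to be the shorter distance at the saddle point and C7-C6 the longer one. The forecaster reasoned that an exothermic ring closure with this alkyne should have an early transition state.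

I leave the forecast now and turn to the calculation. Here the level is ωB97M-V/def2-TZVP//B3LYP-D3(BJ)/def2-SVP in the gas phase, energies are told in electronic energy and a barrier is measured from the complex of the two partners, save where something else is named. The saddle point carries a single imaginary frequency of 256i cm-1. The path has a single stage.

I start with the energies. One height comes first: a barrier that comes to 2.7 kcal/mol in electronic energy above the separated molecules at B3LYP-D3(BJ)/def2-SVP in the gas phase. Next stands a barrier that comes to 10.3 kcal/mol in electronic energy above the complex of the two partners at ωB97M-V/def2-TZVP//B3LYP-D3(BJ)/def2-SVP in the gas phase. The blind forecast of 13.5 kcal/mol for the barrier in electronic energy above the complex of the two partners at ωB97M-V/def2-TZVP//B3LYP-D3(BJ)/def2-SVP in the gas phase turned out 3.2 kcal/mol too high.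

What does it take to bend the partners? The electronic distortion energy of partner B at B3LYP-D3(BJ)/def2-SVP in the gas phase, 4.2 kcal/mol, is smaller than that of partner A, 6.7 kcal/mol. Against that stands an electronic interaction energy of -8.3 kcal/mol between the two distorted partners at the transition state at B3LYP-D3(BJ)/def2-SVP in the gas phase. The whole step carries a -114.4 kcal/mol reaction energy in electronic energy between the minima at the two ends of the path at ωB97M-V/def2-TZVP//B3LYP-D3(BJ)/def2-SVP in the gas phase.

I move on to the distances, one bond at a time. The optimised structure has C7-C6 measuring 2.33 Å at the transition state. The forecast of 2.45 Å for C7-C6 turned out 0.12 Å too long, which counts as a hit.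

Now the nitrogen end of the new ring. Here the calculation has N8-C5 measuring 2.61 Å. The forecast of 2.15 Å for N8-C5 turned out 0.46 Å too short. The guess that N8-C5 would be the shorter distance at the saddle point did not hold: C7-C6 is the shorter one.

The path finishes with C7-C6 measuring 1.43 Å at the product end of the path and N8-C5 measuring 1.38 Å.

How far have the bonds come at the saddle point? The bond orders are of Wiberg's kind, in the IAO basis, at B3LYP-D3(BJ)/def2-SVP. The computed structure has C7-C6 with a bond order of 0.18 at the transition state and N8-C5 with a bond order of 0.13. On average the two forming bonds stand at 13% of their change in bond order. The blind forecast that the transition state would be early holds: the saddle point is early.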